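`CC(C)(c1c(F)c(F)c(F)c(F)c1F)[CH:1]=[O+:8][BH3-:5]`

Two methyl groups and a pentafluorophenyl ring sit on the quaternary carbon next to the reacting carbon C1 in the reaction `CC(C)(c1c(F)c(F)c(F)c(F)c1F)[CH:1]=[O+:8][BH3-:5]>>CC(C)(c1c(F)c(F)c(F)c(F)c1F)[CH2:1][O:8][BH2:5]`.

The step drawn here, read from left to right, is a hydride shift from boron to carbon in the Lewis adduct of a borane and a carbonyl compound.

What is the molecule on the left? It is `[BH3-:5][O+:8]=[CH:1]C(C)(C)c1c(F)c(F)c(F)c(F)c1F`, an aldehyde whose oxygen O8 is bonded to the boron atom B5. C1 is joined to O8 by a double bond and carries one hydrogen of its own. B5 carries three hydrogens, and H5 is the one that reacts. As drawn, O8 bears a formal positive charge and B5 a formal negative charge.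

What is the molecule on the right? It is `[BH2:5][O:8][CH2:1]C(C)(C)c1c(F)c(F)c(F)c(F)c1F`, a neutral alkoxyborane with no formal charges. C1 has become a methylene carbon, with the former H5 as one of its two hydrogens. B5 carries two hydrogens.

Which bonds are new on the product side, and which are gone? One bond forms, H5-C1, and one breaks, B5-H5. The C1-O8 bond drops to a single bond.

Between which atoms does the hydrogen change place? H5 starts on B5 and ends on C1, and these two atoms are joined through O8 on both sides of the step. One molecule stands on the left and one on the right.

The two reaction energies told here are taken between the reactant and the product, each at its lowest located minimum, as the product side's energy less the reactant side's; throughout this class one molecule becomes another; the geometries, the harmonic frequencies and the energies all come from one level, B3LYP-D3(BJ)/def2-SVP in the gas phase; free energies are for ideal gases at 298.15 K, each species at 1 atm. The electronic reaction energy of this step, -38.1 kcal/mol, becomes -34.8 kcal/mol in free energy: the correction amounts to +3.3 kcal/mol. The number of molecules stays the same, so translation and nearly all rotation carry over: the entropy term alone comes to +0.9 kcal/mol; zero-point energy and thermal enthalpy make up the other +2.4 kcal/mol of the correction. Whatever the class, over 14,077 computed steps in which one molecule becomes another, the largest with 26 non-hydrogen atoms, the median of the corrections is 0.0 kcal/mol and four in five fall between -1.7 kcal/mol and +2.8 kcal/mol; so a step of no known class is estimated by its electronic reaction energy unchanged, with 2.8 kcal/mol as the margin. The 253 steps counted for this class have their median correction at +2.8 kcal/mol, and four in five of the corrections lie between +1.7 kcal/mol and +3.7 kcal/mol; the step told here stands inside that range. The reaction energy in free energy of a further step of this class is estimated by its electronic reaction energy plus 2.8 kcal/mol, the margin being 1.1 kcal/mol, that range's farthest reach from its median; what the margin covers is the correction's spread, not the error of a reaction energy. On this step the coarser rule adds nothing: -38.1 kcal/mol against -34.8 kcal/mol computed, 3.3 kcal/mol apart, outside the coarser rule's margin of 2.8 kcal/mol. With the class's median instead, -38.1 kcal/mol plus 2.8 kcal/mol makes -35.3 kcal/mol, 0.5 kcal/mol away from the computed -34.8 kcal/mol, inside the class's margin of 1.1 kcal/mol; here the class's rule comes nearer.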